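`[cH:2]1[c:10]2c(ccc1)n[c:9]([n:3]2-[c:1]1[c:4](ccc[c:5]1[Cl:7])[Cl:6])[NH:8]C(=O)Nc1c(cccc1C(C)C)C(C)C`

The moving part is the bond N3-C1, which joins the ring nitrogen of a benzimidazole to a carbon of a dichlorophenyl ring in `[cH:2]1[c:10]2c(ccc1)n[c:9]([n:3]2-[c:1]1[c:4](ccc[c:5]1[Cl:7])[Cl:6])[NH:8]C(=O)Nc1c(cccc1C(C)C)C(C)C`. Behind energies and coordinates stands OrbMol v2 (a neural network potential). The benzimidazole holds a urea chain at C9 through N8, and the other nitrogen of that urea carries a phenyl ring with an isopropyl group on each side of its point of attachment. The benzene half of the benzimidazole is fused at C10, and the carbon bonded to C10 bears H2. No bond forms or breaks: this is the passage of two joined aromatic rings through a common plane. The dichlorophenyl ring turns as the rotor, and the benzimidazole with its urea chain serves as the stator. Of the four atoms beside the axis, C9 bears a nitrogen substituent, C10 belongs to a fused ring, C4 bears a chlorine and C5 bears a chlorine. N8 stands on one edge of the stator and H2 on the other, and the chlorine atoms Cl6 and Cl7 sweep past these edges during the turn.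

The drawing leaves several matters open. How far are the two ring planes turned from each other at the outset, and how far at the top? Which atoms meet as the rings pass? How near do the chlorine atoms come to N8 and H2? Does the angle at C1 open, and does the axis bond stretch? How tall is the climb?

The shape at the three points answers in turn. At the top the twist about N3-C1 comes to 3°; it is about 70° at the outset and about 70° at the finish. At the top the torsion angle C9-N3-C1-C4 comes to -179°. At the top C9 faces C5 and C10 faces C4. Where C9 passes C5, the nearest approach is N8···Cl7 at 2.78 Å. Where C10 passes C4, H2···Cl6 closes to 2.46 Å at the top. At the top the angle N3-C1-C4 comes to 123°; it is 121° at the outset and 121° at the finish. N3-C1 keeps the value 1.41 Å from start to end.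

The energies complete the account. Barriers start from the first minimum, as gas-phase electronic energy. The passage demands a climb of 45.0 kcal/mol to the saddle point. One initial conformer underlies the barrier. End minus start is 0.0 kcal/mol, too little to call one the lower. The potential was fitted to ωB97M-V with def2-TZVPD. The path described here follows one sense of turning about N3-C1. One ring is symmetric about the axis in the drawing, so a turn in the opposite sense brings equivalent atoms together; it was not computed.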